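`C[C:8](C)=[N+:2](C1CCCC1)[BH3-:4]`

The bonds to look for are H4-C8 and B4-H4, and you find them in this drawing: `C[C:8](C)=[N+:2](C1CCCC1)[BH3-:4]>>C[CH:8](C)[N:2](C1CCCC1)[BH2:4]`. The step drawn here, read from left to right, is a hydride shift from boron to carbon in the Lewis adduct of a borane and an imine. The step starts from the Lewis adduct of the borane and the imine, and the B-N bond stays; the saddle point and the path are computed here for that adduct alone, in the gas phase.

What is the molecule on the left? It is `[BH3-:4][N+:2](=[C:8](C)C)C1CCCC1`, one molecule that carries two formal charges, a plus on N2 and a minus on B4. Which atom holds H4 on that side? B4 holds it, as one of three hydrogens on boron. And what sits at the carbon that is to receive it? C8 carries two methyl groups and is joined to N2 by a double bond. N2 also bears a cyclopentyl group.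

What is the molecule on the right? It is `[BH2:4][N:2]([CH:8](C)C)C1CCCC1`, again one molecule, and you find no formal charge on any of its atoms. Which bond is new on this side? H4-C8 forms, and you now have a carbon with one hydrogen and two methyl groups, an isopropyl group on nitrogen. Which bond is gone? B4-H4 breaks, and boron keeps two hydrogens. And what has become of the double bond you saw on the left? C8-N2 drops to a single bond.

Everything here is at B3LYP-D3(BJ)/def2-SVP in the gas phase, the geometries and harmonic frequencies too; a reaction energy here is the product side's energy less the reactant side's, taken between the reactant and the product, each at its lowest located minimum; the class is one in which one molecule becomes another. For this step the calculation gives a reaction energy of -22.6 kcal/mol in electronic energy and of -20.2 kcal/mol with zero-point energy: its correction is +2.4 kcal/mol. Every vibration keeps some energy even at absolute zero, its zero-point energy; the number of molecules stays the same, so no free motion is traded for vibration: the correction comes from vibrations that have grown stiffer or softer. Taking every class together, over 14,077 computed steps in which one molecule becomes another, none larger than 26 non-hydrogen atoms, the middle one of the corrections is 0.0 kcal/mol; four in five stay between -0.9 kcal/mol and +1.8 kcal/mol; where no class is known, nothing is added to the electronic reaction energy; keep a margin of 1.8 kcal/mol. Counting this class alone, 90 steps give a median correction of +1.8 kcal/mol, four in five between +1.1 kcal/mol and +2.8 kcal/mol; this step lies inside that range. For a further step of the class: add 1.8 kcal/mol to its electronic reaction energy to obtain the one with zero-point energy; margin 1.0 kcal/mol, as far as that range reaches from the median; both margins are on the correction between the two kinds of energy, neither on the level's own error. Worked on this step, the rule by the count of molecules keeps -22.6 kcal/mol; computed: -20.2 kcal/mol; 2.4 kcal/mol apart, outside the count's margin of 1.8 kcal/mol. With the class's median instead, -22.6 kcal/mol plus 1.8 kcal/mol makes -20.8 kcal/mol, 0.6 kcal/mol away from the computed -20.2 kcal/mol, inside the class's margin of 1.0 kcal/mol; here the class's rule comes nearer.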